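`C[C:8](=[O:3])[C:6](C)(C)[O:9]O`

I begin with the bonds. C8-O9 forms. C6-O3 forms. C6-O9 breaks. C8-O3 drops to a single bond. That is the whole list, and I check it against the drawn structures.

The reactant is `C[C:8](=[O:3])[C:6](C)(C)[O:9]O`. C8 is the carbonyl carbon, with a methyl group and the double bond to O3. C6 is its neighbour, with two methyl groups and O9. O9 is the inner oxygen of the hydroperoxy group. The product is `C[C@:8]1([O:9]O)[O:3][C:6]1(C)C`. Here O9 stands on C8, and O3 bridges C8 and C6. So C8, O3 and C6 make a ring of three atoms in the product. The hydroperoxy group has moved from one carbon to the next, and the carbonyl oxygen has closed onto the carbon that was left.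

Now the saddle point. The reacting atoms there are C8, O3, C6 and O9, and they form a ring of four atoms.

What is open? How high is the barrier for this shift? What does each of the other levels give for it? How much does the dispersion term count? What does the step cost between its two ends?

I need a convention before any energy: the level is B3LYP-D3(BJ)/def2-SVP in the gas phase and the energies are given in electronic energy, unless something else is named; a barrier is counted from the minimum at the reactant end of the path.

Now the barriers, on the stationary points as optimised. In the calculation, the barrier in electronic energy above the minimum at the reactant end of the path in the gas phase, always with the saddle point and the minima on both sides as optimised at B3LYP-D3(BJ)/def2-SVP, comes to 57.9 kcal/mol at B3LYP-D3(BJ)/def2-SVP, 58.0 kcal/mol at B3LYP/def2-SVP, 65.0 kcal/mol at M06-2X/def2-TZVP and 62.0 kcal/mol at ωB97M-V/def2-TZVP.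

Next the reaction energies, level by level. At the geometry's own level I get a reaction energy of 21.0 kcal/mol in electronic energy between the minima at the two ends of the path at B3LYP-D3(BJ)/def2-SVP in the gas phase. With the dispersion term left out, the calculation has a reaction energy of 20.1 kcal/mol in electronic energy between the minima at the two ends of the path at B3LYP/def2-SVP//B3LYP-D3(BJ)/def2-SVP in the gas phase. The third level yields a reaction energy of 18.4 kcal/mol in electronic energy between the minima at the two ends of the path at M06-2X/def2-TZVP//B3LYP-D3(BJ)/def2-SVP in the gas phase. The fourth comes with a reaction energy of 19.8 kcal/mol in electronic energy between the minima at the two ends of the path at ωB97M-V/def2-TZVP//B3LYP-D3(BJ)/def2-SVP in the gas phase.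

Now the shifts against the geometry's own level, in the same order. As for dispersion, at B3LYP-D3(BJ)/def2-SVP, in electronic energy, the D3(BJ) dispersion term moves the barrier, counted from the minimum at the reactant end of the path, by 0.1 kcal/mol, which counts as about the same. Then the next level: going from B3LYP-D3(BJ)/def2-SVP to M06-2X/def2-TZVP//B3LYP-D3(BJ)/def2-SVP, in electronic energy in the gas phase, raises the barrier, counted from the minimum at the reactant end of the path, by 7.0 kcal/mol. And the remaining one: going from B3LYP-D3(BJ)/def2-SVP to ωB97M-V/def2-TZVP//B3LYP-D3(BJ)/def2-SVP, in electronic energy in the gas phase, raises the barrier, counted from the minimum at the reactant end of the path, by 4.0 kcal/mol.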